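How far does the barrier of this step differ from one level of theory to another?

Begin with the drawing, before any energy. The reaction is `C/[N:2]=[N+:5](\C)[N-:1]C.c1cc([C:9]#[CH:3])co1>>C[N:2]1[N:5](C)[N:1](C)[C:9](c2ccoc2)=[CH:3]1`. On the left stands a chain of three nitrogens, N2, N5 and N1, with a methyl group on each of them. N2 is joined to N5 by a double bond, N5 carries the positive formal charge and N1 the negative one. The other partner has the triple bond C3-C9, with a hydrogen on C3 and a furan ring on C9. Now read across to the product. N2-C3 forms, N1-C9 forms, and a five-membered ring of three nitrogens and two carbons closes. N2-N5 drops to a single bond, C3-C9 is drawn as a double bond in the product, and the formal charges are gone. The step drawn here, read from left to right, is a 1,3-dipolar cycloaddition of an azimine to an alkyne.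

Now to your question. The saddle point and the minima on both sides were optimised at B3LYP-D3(BJ)/def2-SVP, and every other level here is a single point on those geometries. So what does each change of level do to the barrier, and in which direction? Where does the barrier stand at each level? And what becomes of the reaction energy?

One convention comes ahead of the energies: barriers are counted from the separated molecules; unless something else is named they are given in electronic energy, in the gas phase, at B3LYP-D3(BJ)/def2-SVP.

Take the shifts one level at a time. Going from B3LYP-D3(BJ)/def2-SVP to B3LYP-D3(BJ)/def2-TZVP//B3LYP-D3(BJ)/def2-SVP, in electronic energy in the gas phase, raises the barrier, counted from the separated molecules, by 4.6 kcal/mol. The next three levels carry one functional with three basis sets. Going from B3LYP-D3(BJ)/def2-SVP to M06-2X/6-311+G(d,p)//B3LYP-D3(BJ)/def2-SVP, in electronic energy in the gas phase, raises the barrier, counted from the separated molecules, by 3.0 kcal/mol. Next, going from B3LYP-D3(BJ)/def2-SVP to M06-2X/6-31G(d)//B3LYP-D3(BJ)/def2-SVP, in electronic energy in the gas phase, moves the barrier, counted from the separated molecules, by 0.8 kcal/mol, which counts as about the same. Then, going from B3LYP-D3(BJ)/def2-SVP to M06-2X/def2-TZVP//B3LYP-D3(BJ)/def2-SVP, in electronic energy in the gas phase, raises the barrier, counted from the separated molecules, by 5.4 kcal/mol. One further functional remains: going from B3LYP-D3(BJ)/def2-SVP to ωB97M-V/def2-TZVP//B3LYP-D3(BJ)/def2-SVP, in electronic energy in the gas phase, raises the barrier, counted from the separated molecules, by 4.8 kcal/mol.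

Where does that leave each level? The barrier in electronic energy above the separated molecules in the gas phase, always with the saddle point and the minima on both sides as optimised at B3LYP-D3(BJ)/def2-SVP, comes to 13.0 kcal/mol at B3LYP-D3(BJ)/def2-SVP, 17.5 kcal/mol at B3LYP-D3(BJ)/def2-TZVP, 16.0 kcal/mol at M06-2X/6-311+G(d,p), 13.8 kcal/mol at M06-2X/6-31G(d), 18.3 kcal/mol at M06-2X/def2-TZVP and 17.7 kcal/mol at ωB97M-V/def2-TZVP.

The reaction as a whole remains. For the step from the two molecules to the ring, the calculation gives a reaction energy in electronic energy between the separate, relaxed molecules of the two sides at B3LYP-D3(BJ)/def2-SVP in the gas phase that comes to -54.7 kcal/mol. Next stands a reaction energy in electronic energy between the separate, relaxed molecules of the two sides at B3LYP-D3(BJ)/def2-TZVP//B3LYP-D3(BJ)/def2-SVP in the gas phase that comes to -46.6 kcal/mol, and beside it a reaction energy in electronic energy between the separate, relaxed molecules of the two sides at M06-2X/6-311+G(d,p)//B3LYP-D3(BJ)/def2-SVP in the gas phase that comes to -54.3 kcal/mol. The series continues with a reaction energy in electronic energy between the separate, relaxed molecules of the two sides at M06-2X/6-31G(d)//B3LYP-D3(BJ)/def2-SVP in the gas phase that comes to -58.5 kcal/mol, then a reaction energy in electronic energy between the separate, relaxed molecules of the two sides at M06-2X/def2-TZVP//B3LYP-D3(BJ)/def2-SVP in the gas phase that comes to -52.0 kcal/mol. It closes with a reaction energy in electronic energy between the separate, relaxed molecules of the two sides at ωB97M-V/def2-TZVP//B3LYP-D3(BJ)/def2-SVP in the gas phase that comes to -54.5 kcal/mol.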